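`c1nc(nc(c1C(=O)N[CH2:6][CH:3]1[CH2:1][CH2:5][O:2][CH2:4][CH2:7]1)C(F)(F)F)Nc1ccc(cc1Cl)F`

The part that moves is the saturated ring C1-C5-O2-C4-C7-C3, in which the ether oxygen O2 sits opposite C3. The whole molecule is `c1nc(nc(c1C(=O)N[CH2:6][CH:3]1[CH2:1][CH2:5][O:2][CH2:4][CH2:7]1)C(F)(F)F)Nc1ccc(cc1Cl)F`. The motion is a tetrahydropyran ring moving out of its chair. Torsions about the ring bonds change during this motion, while every bond stays intact. The atoms C1, C5, C4 and C7 are methylene groups that carry only hydrogen, and C1 and C7 flank C3, while C5 and C4 flank O2. The sole substituent stands on C3: the methylene C6, which leads through an amide nitrogen to a carbonyl on a pyrimidine ring. That pyrimidine bears a trifluoromethyl group beside the carbonyl and, between its ring nitrogens, an amino link to a phenyl ring carrying chlorine and fluorine. All of this aromatic part rides on C6 as the ring folds beneath it. OrbMol v2 (a neural network potential) supplied both geometries and energies. The drawing leaves several questions open. What shapes does the ring take at its two minima? Which way does C6 stand on C3 in the starting chair? How deeply is the ring puckered at each of the three points? What energy separates those points? A chair stands at the start and a twist-boat at the end. The chair is the one in which C6 on C3 is equatorial. At the saddle point the ring's puckering amplitude comes to 0.58 Å; it is 0.57 Å in the chair and 0.78 Å in the twist-boat. The potential aims to copy ωB97M-V/def2-TZVPD. The energies are now taken along the path, starting in the chair. Numbers mean gas-phase electronic energy, measured from the first minimum. Leaving the chair, the ring makes a climb of 10.5 kcal/mol to the saddle point. The barrier is that of a single starting conformer. The twist-boat then faces a barrier of 4.9 kcal/mol for the way back. Counted from the start, the final form is 5.6 kcal/mol higher. This is the first leg of a ring inversion; the way on to the other chair was not computed.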